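In the reaction `C[C:2]1=[CH:9][CH:8]=[CH:5][C@@H:1]1[SiH3:6]>>C[C:2]1=[CH:1][C@@H:5]([SiH3:6])[CH:8]=[CH:9]1`, the silyl group Si6 sits on C1, a ring carbon that also bears one hydrogen. The ring neighbours of C1 are C2, which carries a methyl group, and C5, which carries one hydrogen. The step drawn here, read from left to right, is a [1,5]-sigmatropic shift of a silyl group around a cyclopentadiene ring.

The reactant has a five-membered carbon ring made up of C1, C2, C9, C8 and C5. C1 is its one saturated ring carbon, and with silicon, hydrogen, C2 and C5 attached, it is drawn as a stereocentre. The other four ring atoms form a chain of alternating bonds: a double bond between C2 and C9, the single bond C8-C9, and a double bond between C5 and C8. C9 and C8 each bear one hydrogen.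

Six bonds change between the drawn structures. Si6-C1 breaks and Si6-C5 forms, so the silyl group passes from C1 to C5, the ring neighbour that carries no methyl group. C1-C2 rises to a double bond, and C8-C9 rises to a double bond. C5-C8 drops to a single bond, and C9-C2 drops to a single bond. The ring keeps its five atoms, and the methyl group stays on C2.

New in the product are the double bonds C1-C2 and C8-C9 and the saturated ring carbon C5, which bears Si6 and one hydrogen and is drawn as a stereocentre. C1 now bears one hydrogen and stands between C5 and the methyl-bearing C2.

Gas phase, electronic energies, barriers from the reactant at its lowest located minimum; the geometries come from B3LYP-D3(BJ)/def2-SVP. This step's barrier reads 14.9 kcal/mol at B3LYP-D3(BJ)/def2-SVP and 14.7 kcal/mol at B3LYP-D3(BJ)/def2-TZVP, a move by -0.2 kcal/mol. For that change the class's median is -0.1 kcal/mol over 212 steps computed alike; eight of ten lie between -0.5 kcal/mol and +0.3 kcal/mol; this step lies inside that span. A small median move, -0.1 kcal/mol: on a next step of this class computed alike allow for 0.4 kcal/mol around the barrier at B3LYP-D3(BJ)/def2-SVP with the median added: so near the sum came to the barrier at B3LYP-D3(BJ)/def2-TZVP in eight of ten or more of these steps. This step's own sum, 14.8 kcal/mol, misses its barrier at B3LYP-D3(BJ)/def2-TZVP by 0.1 kcal/mol: within the allowance.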